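Faced with `[N-:8]=[N+:9]=[O:2].COc1cccc([C:1]#[CH:5])c1>>COc1cccc(-[c:1]2[n:8][n:9][o:2][cH:5]2)c1`, the forecaster reasoned that the stable linear chain of nitrogen, nitrogen and oxygen would be costly to bend into a ring.

The step drawn here, read from left to right, is a 1,3-dipolar cycloaddition of nitrous oxide to an alkyne. Partner A is `[N-:8]=[N+:9]=[O:2]`, which bears O2, N8 and N9, and partner B is `[CH:5]#[C:1]c1cccc(OC)c1`, which bears C1 and C5. Two bonds form, N8-C1 and O2-C5, and the product holds a ring of five atoms. N8 goes to C1, the carbon that bears the aryl ring, and O2 goes to C5, the terminal carbon that carries hydrogen. N9 stands between the two ends of the chain.

What could be said from this drawing alone? The forecaster judged partner A a weak reagent, with a poor nucleophile at its nitrogen end and a modest electrophile at its oxygen end, but probably had the ends reversed, since in nitrous oxide the oxygen is usually the nucleophilic end and the terminal nitrogen the electrophilic one. It judged the alkyne unactivated and only mildly polarized. The forecaster assumed that the meta methoxy group would nudge the density of the triple bond up only slightly. The forecaster concluded that the barrier would be high.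

And the geometry of the crossing point? The forecaster reasoned that N8 would carry the larger frontier coefficient and that C1 could delocalize the partial charge it received. It expected N8-C1 to be the shorter of the two new contacts, and it expected O2-C5 to stay noticeably longer. The forecaster reasoned that a high barrier and a roughly thermoneutral to modestly exothermic step would give a central transition state.

Each of these claims needs its own measurement, so the questions are best taken one at a time. Where does the nitrogen end stand at the saddle point? The optimised structure has N8-C1 measuring 2.08 Å at the transition state. The forecast of 2.08 Å for N8-C1 turned out exactly right, which counts as a hit.

The oxygen end needs the same check, and here the calculation finds O2-C5 measuring 2.10 Å. The forecast of 2.32 Å for O2-C5 turned out 0.22 Å too long.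

What distance remains to be covered? The two new bonds settle at N8-C1 measuring 1.38 Å at the product end of the path and O2-C5 measuring 1.33 Å.

A distance is one measure of a bond, and a careful reader will want a second. By bond order is meant the Wiberg bond order in the IAO basis, by charge the IAO charge, at B3LYP-D3(BJ)/def2-SVP. The structure at the saddle point carries an N8-C1 bond order of 0.35 at the transition state and an O2-C5 bond order of 0.30.

What of the bonds already present among the reacting atoms? The same structure has an O2-N9 bond order of 1.43, an N9-N8 bond order of 2.14 and a C5-C1 bond order of 2.42.

How far have the two new bonds come? N8-C1 stands at 29% of its change in bond order, and O2-C5 stands at 25% of its change in bond order. On average the two forming bonds stand at 27% of their change in bond order. At the transition state, N8-C1 and O2-C5 are about equally far along. Is there any halt on the way? The path runs in one stage. For the position of the saddle point along the path, the blind forecast that the transition state would be central does not hold: this is an early transition state.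

Does electron density cross between the two molecules by this point, and in which direction? Partner B has given up 0.08 e of charge at the transition state, and partner A has taken up 0.08 e of charge at the transition state. Which pair of frontier orbitals stands closer? In the calculation, the gap from the HOMO of partner B to the LUMO of partner A at B3LYP-D3(BJ)/def2-SVP, 5.7 eV, is smaller than the gap from the HOMO of partner A to the LUMO of partner B at B3LYP-D3(BJ)/def2-SVP, 8.3 eV.

Energies come next, and their terms must be fixed before any is quoted: energies are given in electronic energy at ωB97M-V/def2-TZVP//B3LYP-D3(BJ)/def2-SVP in the gas phase and a barrier is counted from the separated molecules, unless something else is named. What does the whole step release? The two sides differ by a reaction energy that comes to -45.5 kcal/mol between the separate, relaxed molecules of the two sides, in electronic energy at ωB97M-V/def2-TZVP//B3LYP-D3(BJ)/def2-SVP in the gas phase. At this level, the step is more exothermic than the forecaster expected.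

What has to be paid on the way there? Each molecule must be brought to its shape at the saddle point, and the bill for that comes in two parts: the electronic distortion energy of partner A at B3LYP-D3(BJ)/def2-SVP in the gas phase, 29.2 kcal/mol, is larger than that of partner B, 11.1 kcal/mol. Does the attraction between the two make up the difference? The 29.2 kcal/mol of electronic energy to distort partner A, the 11.1 kcal/mol of electronic energy to distort partner B and the electronic interaction energy of -15.6 kcal/mol between them add up to the barrier of 24.7 kcal/mol in electronic energy above the separated molecules at B3LYP-D3(BJ)/def2-SVP in the gas phase.

That leaves the question the drawing raised at the start: how high is the climb? The step faces a barrier that comes to 30.0 kcal/mol above the separated molecules, in electronic energy at ωB97M-V/def2-TZVP//B3LYP-D3(BJ)/def2-SVP in the gas phase. The blind forecast of 27.0 kcal/mol for the barrier in electronic energy above the separated molecules at ωB97M-V/def2-TZVP//B3LYP-D3(BJ)/def2-SVP in the gas phase turned out 3.0 kcal/mol too low.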